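What does this step do to its atoms, and what can the count of molecules on each side tell me about its reaction energy?

Take the drawing and read the groups at the reacting atoms: `c1ccc([S@:2]([S:9][CH3:5])=[O:7])nc1>>[CH2:5]=[S:9].c1ccc([S:2][OH:7])nc1`. S2 carries a pyridine ring, bonded through the ring carbon next to the nitrogen, and it is drawn as a stereocentre with a doubly bonded oxygen, O7. S9 is the second sulfur atom, joined to S2, and it carries a methyl group, C5, with H5 as one of the three hydrogens on that carbon.

As drawn, from left to right, this step is a syn elimination of a thiosulfinate over five centres, giving a thiocarbonyl compound and a sulfenic acid.

The left side is one molecule, the thiosulfinate `[CH3:5][S:9][S@:2](=[O:7])c1ccccn1`. The right side is two molecules: thioformaldehyde `[CH2:5]=[S:9]`, and the sulfenic acid `[OH:7][S:2]c1ccccn1`, whose hydroxyl group is made up of O7 and H5. Two bonds are gone on the product side: S9-S2, which joined the two sulfur atoms, and H5-C5, a carbon-hydrogen bond of the methyl group. One bond is new: H5-O7, between the methyl hydrogen and the oxygen on S2. C5-S9 rises to a double bond, and S2-O7 drops to a single bond. H5, C5, S9, S2 and O7 make up the ring of five atoms at the transition state. S2 is drawn with a defined configuration on the left, and that mark is gone on the right.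

For both reaction energies the reactant side's energy is taken off the product side's: a difference between the separate, relaxed molecules of the two sides; the class is one in which one molecule becomes two; geometries, harmonic frequencies and energies are all computed at B3LYP-D3(BJ)/def2-SVP in the gas phase; free energies are for ideal gases at 298.15 K, each species at 1 atm. This step's reaction energy is 16.9 kcal/mol in electronic energy and 3.7 kcal/mol in free energy: a correction of -13.2 kcal/mol. The entropy term alone comes to -10.9 kcal/mol: two molecules move and turn freely where one did, and what was vibration is now free motion; beside the entropy term stands -2.3 kcal/mol of zero-point energy and thermal enthalpy. Across all classes, over 8,144 computed steps in which one molecule becomes two (none larger than 24 non-hydrogen atoms), the median of the corrections is -15.1 kcal/mol and four in five fall between -17.1 kcal/mol and -13.3 kcal/mol; without a class to go by, the estimate is the electronic reaction energy less 15.1 kcal/mol, give or take 2.0 kcal/mol. That margin comes from the steps counted, most of which lose a small molecule, and does not hold for every class: many steps that split a molecule take off about 18 kcal/mol. Within the class, over 83 counted steps, the correction has its median at -14.2 kcal/mol; -15.4 kcal/mol to -13.5 kcal/mol holds four of five; this step's own correction lies over that range. The reaction energy in free energy of a further step of this class is estimated by its electronic reaction energy less 14.2 kcal/mol, the margin being 1.2 kcal/mol, as far as that range reaches from the median; the margins told here describe the correction's spread, not the reaction energy's accuracy. Worked on this step, the rule by the count of molecules gives 1.8 kcal/mol; computed: 3.7 kcal/mol; 1.9 kcal/mol apart, inside the count's margin of 2.0 kcal/mol. The class's rule yields 16.9 kcal/mol less 14.2 kcal/mol, that is 2.7 kcal/mol, and leaves 1.0 kcal/mol to the computed 3.7 kcal/mol: inside the class's margin of 1.2 kcal/mol; on this step the class's rule is the closer of the two; since the class's margin is the longer side of the class's range, a step beyond the end nearer the median can still lie inside that margin.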